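The forecaster had the structures, the bonds that change, the level and the medium in hand. No number of the calculation reached it.

What is the step? It is drawn as `[CH2:1]=[S+:5][O-:7].Fc1cc(F)cc([C:2]#[CH:4])c1>>Fc1cc(F)cc([C:2]2=[CH:4][O:7][S:5][CH2:1]2)c1`. The step drawn here, read from left to right, is a 1,3-dipolar cycloaddition of a sulfine (a thiocarbonyl oxide) to an alkyne. In this step, partner A is `[CH2:1]=[S+:5][O-:7]`, which bears C1, S5 and O7, and partner B is `[CH:4]#[C:2]c1cc(F)cc(F)c1`, which bears C2 and C4. The bonds C1-C2 and O7-C4 are new. The drawn product holds a ring of five atoms, in which S5 is bonded to C1 and to O7.

What should the structures alone suggest? The forecaster reasoned that the two ends of partner A would differ strongly in character. It reasoned that O7 would be the nucleophilic end and would reach for the terminal carbon C4. Attack there should place developing negative charge on C2, next to an aryl ring expected to stabilize it. C1 should then pair with C2. The forecaster expected O7-C4 to be somewhat more developed at the transition state than C1-C2, with the carbon-carbon distance a bit longer.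

What should set the height of the barrier? The forecaster argued that the linear alkyne must bend and that this should raise the barrier. It expected the fluorines to lower the acceptor orbital of the alkyne and to keep the barrier below that of a plain alkyne. The forecaster judged partner A fairly reactive, with a weak carbon-sulfur pi bond. From all this the forecaster inferred a value for the barrier and a length for each forming bond, and it concluded that the transition state should be intermediate between reactant and product, neither very early nor very late.

Is there a single saddle point between the two ends? The path runs in one stage, and the calculation has a single imaginary frequency of 493i cm-1 at its top.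

How long is the carbon-carbon contact? The optimised path has C1-C2 at 1.52 Å at the product end of the path and C1-C2 at 2.30 Å at the transition state. The forecast of 2.25 Å for C1-C2 came out 0.05 Å too short, which counts as a hit.

And the carbon-oxygen contact? Here the computed values are O7-C4 at 1.34 Å at the product end of the path and O7-C4 at 2.03 Å at the transition state. The forecast of 2.10 Å for O7-C4 came out 0.07 Å too long, which counts as a hit.

The next question concerns bonding and not distance. The bond orders are of Wiberg's kind, in the IAO basis and the charges are IAO charges, at B3LYP-D3(BJ)/def2-SVP. The optimised structure has a bond order of 0.30 for C1-C2 at the transition state and a bond order of 0.36 for O7-C4. Beside them stand a bond order of 1.42 for C1-S5, a bond order of 2.43 for C2-C4 and a bond order of 1.14 for S5-O7. In terms of progress, C1-C2 stands at 30% of its change in bond order, and O7-C4 stands at 31% of its change in bond order. O7-C4 and C1-C2 are about equally far along at the transition state. On average the two forming bonds stand at 30% of their change in bond order at the transition state. The blind forecast that the transition state would be central does not hold: the saddle point is early.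

What does it cost to bring the partners into this shape? Energies now enter the account, and energies are given in electronic energy at ωB97M-V/def2-TZVP//B3LYP-D3(BJ)/def2-SVP in the gas phase, unless something else is named, and a barrier is counted from the complex of the two partners. The electronic distortion energy of partner A at B3LYP-D3(BJ)/def2-SVP in the gas phase, 12.2 kcal/mol, is larger than that of partner B, 10.0 kcal/mol. Against that distortion stands an electronic interaction energy of -9.3 kcal/mol between the two distorted partners at the transition state at B3LYP-D3(BJ)/def2-SVP in the gas phase.

What lies between the two ends of the path? Next comes a -48.1 kcal/mol reaction energy in electronic energy between the minima at the two ends of the path at ωB97M-V/def2-TZVP//B3LYP-D3(BJ)/def2-SVP in the gas phase.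

How high is the top of the path? With the saddle point and the minima on both sides kept as optimised at B3LYP-D3(BJ)/def2-SVP, the barrier in electronic energy above the complex of the two partners in the gas phase comes to 20.2 kcal/mol at B3LYP-D3(BJ)/def2-SVP, 23.8 kcal/mol at B3LYP/6-31G(d), 27.1 kcal/mol at M06-2X/def2-TZVP, 18.9 kcal/mol at PBE0-D3(BJ)/def2-SVP and 27.3 kcal/mol at ωB97M-V/def2-TZVP. The blind forecast of 20.0 kcal/mol for the barrier in electronic energy above the complex of the two partners at ωB97M-V/def2-TZVP//B3LYP-D3(BJ)/def2-SVP in the gas phase came out 7.3 kcal/mol too low.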